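Which bonds have to be made and broken in `c1coc([C:7](=[O:8])[CH2:3][SiH3:6])n1>>c1coc([C:7]([O:8][SiH3:6])=[CH2:3])n1`? Si6-O8 forms and Si6-C3 breaks. The silicon starts on C3, the methylene carbon attached to the carbonyl carbon C7, and ends on O8, the oxygen attached to that same carbon. C3-C7 rises to a double bond and C7-O8 drops to a single bond. The five-membered ring on C7 is drawn alike on both sides.

As drawn, from left to right, this step is a 1,3-shift of a silyl group from carbon to oxygen.

The drawing gives the bonds and none of the energies. A barrier quoted by itself is a number at some level, and a careful reader asks which. What has to be known before any value is taken up? To begin with, where the geometries come from. The saddle point and the minima on both sides were optimised at B3LYP-D3(BJ)/def2-SVP, and every other level here is a single point on those geometries. The setting, unless another is named: electronic energy, B3LYP-D3(BJ)/def2-SVP, the gas phase, with a barrier measured from the reactant at its lowest located minimum.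

How high is the saddle point at the level that located it? The calculation arrives at a 33.6 kcal/mol barrier in electronic energy above the reactant at its lowest located minimum at B3LYP-D3(BJ)/def2-SVP in the gas phase. What does a second level give on the same structures? This one assigns a 32.8 kcal/mol barrier in electronic energy above the reactant at its lowest located minimum at M06-2X/6-31G(d)//B3LYP-D3(BJ)/def2-SVP in the gas phase. And a third level, with another functional and another basis set again? The saddle point now carries a 30.6 kcal/mol barrier in electronic energy above the reactant at its lowest located minimum at ωB97M-V/def2-TZVP//B3LYP-D3(BJ)/def2-SVP in the gas phase.

The barriers leave a further question open: what separates the two ends of the step? The geometry's own level yields a -8.0 kcal/mol reaction energy in electronic energy between the reactant and the product, each at its lowest located minimum at B3LYP-D3(BJ)/def2-SVP in the gas phase. The second level brings a -8.5 kcal/mol reaction energy in electronic energy between the reactant and the product, each at its lowest located minimum at M06-2X/6-31G(d)//B3LYP-D3(BJ)/def2-SVP in the gas phase. From the third comes a -9.3 kcal/mol reaction energy in electronic energy between the reactant and the product, each at its lowest located minimum at ωB97M-V/def2-TZVP//B3LYP-D3(BJ)/def2-SVP in the gas phase.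

How large is each shift of the barrier, then, and in which direction? In the calculation, going from B3LYP-D3(BJ)/def2-SVP to M06-2X/6-31G(d)//B3LYP-D3(BJ)/def2-SVP, in electronic energy in the gas phase, moves the barrier, counted from the reactant at its lowest located minimum, by 0.8 kcal/mol: the two values count as about the same. For the third level, going from B3LYP-D3(BJ)/def2-SVP to ωB97M-V/def2-TZVP//B3LYP-D3(BJ)/def2-SVP, in electronic energy in the gas phase, lowers the barrier, counted from the reactant at its lowest located minimum, by 3.0 kcal/mol.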